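`Fc1ccc(/[CH:1]=[CH:5]/[CH2:8][O:6][C:7](C(Cl)(Cl)Cl)=[NH:3])cc1`

Which bonds change when this imidate turns into its amide, and what does the barrier of the step come to?

Begin with the ring of atoms in which the bonds change. At the saddle point, N3, C7, O6, C8, C5 and C1 form a chair ring of six atoms, and the reaction is drawn as `Fc1ccc(/[CH:1]=[CH:5]/[CH2:8][O:6][C:7](C(Cl)(Cl)Cl)=[NH:3])cc1>>Fc1ccc([C@@H:1]([NH:3][C:7](C(Cl)(Cl)Cl)=[O:6])[CH:5]=[CH2:8])cc1`.

The step drawn here, read from left to right, is a [3,3]-sigmatropic rearrangement of an allylic imidate to an amide (the Overman type).

The reactant is an open chain. C7 bears a trichloromethyl group, is double-bonded to N3 and single-bonded to O6, and N3 carries one hydrogen. O6 is bonded to C8, a methylene carbon, and C8 is bonded to C5. C5 bears one hydrogen and is double-bonded to C1. C1 bears one hydrogen and a para-fluorophenyl group, whose ring carries the fluorine opposite the point of attachment.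

Across the ring, N3-C1 forms and O6-C8 breaks. C7-O6 rises to a double bond, and N3-C7 drops to a single bond. On the carbon side, C8-C5 rises to a double bond, and C5-C1 drops to a single bond.

What is new in the product is the amide group, with C7 as its carbonyl carbon, and the stereocentre at C1, which now bears N3 and a terminal vinyl group made of C5 and C8.

B3LYP-D3(BJ)/def2-SVP, gas phase, for energies, geometries and harmonic frequencies alike; in this class one molecule passes through the saddle point, and both barriers count from the reactant at its lowest located minimum. Vibrations keep half a quantum each even at absolute zero: the zero-point energy; its change on the way to the saddle point goes into the barrier. This step's barrier is 29.0 kcal/mol in electronic energy and 27.6 kcal/mol with zero-point energy: a correction of -1.4 kcal/mol. 226 steps of the class are counted: their median correction is -1.2 kcal/mol, and four of five run from -1.7 kcal/mol to -0.9 kcal/mol; this step's correction lies inside that range. With 1.2 kcal/mol taken off, the electronic barrier met the barrier with zero-point energy within 0.5 kcal/mol in at least four of five counted steps; the same serves for a further step of the class. The rule's answer for this step is 27.8 kcal/mol, the calculated barrier 27.6 kcal/mol; they part by 0.2 kcal/mol: inside the margin.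

How often such an estimate holds was counted on some computed cases of the class; for further cases it may hold less often.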